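In `FC(F)(F)c1c[c:2]([N:4]=[N+:9]=[N-:1])[n:7]cn1>>FC(F)(F)c1c[c:2]2[n:4][n:9][n:1][n:7]2cn1`, N7-N1 has to be made, but which bond has to be broken, and how high is the barrier?

The step drawn here, read from left to right, is an azide-tetrazole ring closure.

Let us take the drawing slowly. One bond forms, N7-N1, and none is drawn as breaking. The reactant is a pyrimidine with an azide group on C2: C2 is a ring carbon, N7 is the ring nitrogen next to it, and the chain runs from C2 through N4 and N9 to N1. N9 carries the formal plus charge, N1 carries the formal minus charge, and N9-N1 is drawn as a double bond. The neighbours of N7 in the reactant are C2 and a ring carbon that bears hydrogen. The trifluoromethyl group is attached to another ring carbon, with one ring carbon between it and C2. In the product, N1 is bonded to N7, which closes a five-membered ring of C2, N4, N9, N1 and N7. This tetrazole ring shares C2 and N7 with the six-membered ring, and the product is drawn with no formal charges. C2-N4, a single bond in the reactant, gains double-bond character, and N7 has three bonded neighbours.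

Each barrier stands above the reactant at its lowest located minimum; the barriers told here are electronic energies, all at B3LYP-D3(BJ)/def2-SVP; the geometries are those optimised in the gas phase, and a solvent model enters by single-point energies on them. The barrier of this step is 21.7 kcal/mol in the gas phase, 21.0 kcal/mol in a conductor-like polarizable continuum model of acetonitrile, and the shift is -0.7 kcal/mol. Across the 414 steps counted in this class, the median of the shifts is -1.2 kcal/mol, and -1.8 kcal/mol to -0.5 kcal/mol is the span of eight in ten; this step is one of the counted; it lies within that span. If a further step of this class is in question, to get the barrier in the conductor-like model of acetonitrile, take 1.2 kcal/mol off the one in the gas phase, plus or minus 0.7 kcal/mol, the farthest that the span runs from its median; the margin speaks of the shift alone and leaves open whether the continuum model is right; more than half of the median shift is margin here (0.7 kcal/mol of 1.2 kcal/mol): the direction carries to a further step, the size much less so. Carried out on this step, the rule gives 21.7 kcal/mol less 1.2 kcal/mol, that is 20.5 kcal/mol; the calculation in the conductor-like model of acetonitrile gives 21.0 kcal/mol; the two lie 0.5 kcal/mol apart, inside the margin; without the 1.2 kcal/mol of the rule the gap is 0.7 kcal/mol.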